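The formate ester `C#C[C@@H](C)OC=O` is split into a ketone and formaldehyde: `C#C[C@@H:7](C)[O:1][CH:9]=O>>C#C[C:7](C)=[O:1].O=[CH2:9]`. How high is the barrier above the reactant, and how long are C9-H7, C7-H7 and O1-C9 at the transition state? Give the answer in the following convention. The data set of Grambow, Pattanaik and Green reports no path followed down from this saddle point; it checked that the motion of the imaginary mode fits the bonds that change. The saddle point and the energies at B97-D3/def2-mSVP are the set's: electronic energies in the gas phase, each side as the set optimised it, the molecules of a side together as one complex. Ours, at B3LYP-D3(BJ)/def2-SVP on the set's geometries, are the bond orders (Wiberg, IAO basis), the IAO charges and any energy named at that level.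

Read the structures to begin with. In the reactant, C7 carries the ethynyl group, a methyl group, the hydrogen H7 and the ester oxygen O1. O1 is bonded to the formyl carbon C9. In the products, C7 and O1 make up the carbonyl group of the ketone, and the former H7 sits on C9, which is now the carbon of formaldehyde. So C7-H7 breaks, O1-C9 breaks and C9-H7 forms, while C7-O1 rises to a double bond. The four atoms C7, H7, C9 and O1 are all that take part, and at the transition state the reacting atoms form a ring of four atoms.

Where does the hydrogen sit between its two carbons, and how stretched is the ester bond? The optimised saddle point shows 1.37 Å for C9-H7 and 1.44 Å for C7-H7 and 1.81 Å for O1-C9 at the transition state. For scale, the reactant has C7-H7 measuring 1.10 Å in the reactant and O1-C9 measuring 1.35 Å.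

How much bonding is there in this ring? The bond orders come out as a C9-H7 bond order of 0.45 at the transition state, a C7-H7 bond order of 0.38 and an O1-C9 bond order of 0.46. For the growing carbonyl group the calculation finds a C7-O1 bond order of 1.18. On where the saddle point lies between the two sides: the three forming and breaking bonds have made 55% of their change in bond order on average, and this is a central transition state.

What does this four-atom arrangement cost in energy? The computed climb is a barrier of 66.2 kcal/mol above the reactant. How do the two sides compare? The step has a reaction energy that comes to 22.2 kcal/mol. For the way back there is a reverse barrier above the products' complex that comes to 44.0 kcal/mol.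

Answer: a barrier of 66.2 kcal/mol above the reactant at B97-D3/def2-mSVP; C9-H7 at 1.37 Å and C7-H7 at 1.44 Å and O1-C9 at 1.81 Å at the transition state.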